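`COC[c:3]1[n:11][n:1][cH:4][n:8][n:10]1.[CH:5]#[CH:2]`

A methoxymethyl group sits on C3 of the tetrazine `COC[c:3]1[n:11][n:1][cH:4][n:8][n:10]1`, and a hydrogen sits on C4, the carbon across the six-membered ring. C3 has N11 and N10 as ring neighbours, C4 has N1 and N8, and the nitrogens stand in two adjacent pairs, N11 with N1 and N10 with N8. The partner `[CH:5]#[CH:2]` is acetylene, with one hydrogen on each of its carbons, C5 and C2. The step as drawn is `COC[c:3]1[n:11][n:1][cH:4][n:8][n:10]1.[CH:5]#[CH:2]>>COC[C@:3]12[N:11]=[N:1][C@H:4]([N:8]=[N:10]1)[CH:2]=[CH:5]2`. As drawn, from left to right, this step is a Diels-Alder reaction of an azine with an alkyne. The alkyne joins the ring at its two carbons: C3-C5 forms and C4-C2 forms, two new carbon-carbon bonds. The triple bond C5-C2 drops to a double bond. In the ring, C3-N10, C3-N11, N8-C4 and N1-C4 each drop to a single bond, and N10-N8 and N11-N1 each rise to a double bond. What is new in the product is a bicycle: three two-atom bridges span C3 and C4. C3 now bears the methoxymethyl group, N11, N10 and C5; C4 bears its hydrogen, N1, N8 and C2. The two barriers told here count from the separated molecules; in this class two molecules meet at the saddle point; all at B3LYP-D3(BJ)/def2-SVP, geometries and harmonic frequencies too, as ideal gases at 298.15 K and 1 atm each. A free energy of activation holds more than the electronic barrier: the changes in zero-point energy and thermal enthalpy, and the entropy change times minus the temperature. On this step a correction of +12.5 kcal/mol links the electronic barrier, 9.6 kcal/mol, to the barrier in free energy, 22.1 kcal/mol. +12.4 kcal/mol is the entropy term by itself: where two molecules moved and turned freely, one unit does so at the saddle point, and the rest has become vibration. 182 steps counted for the class: a median correction of +14.5 kcal/mol, four in five between +12.5 kcal/mol and +16.4 kcal/mol; this step's correction lies at the lower end of that range. Add 14.5 kcal/mol to a further step's electronic barrier to estimate its barrier in free energy; of the class's counted steps at least four in five lay within the margin, 2.0 kcal/mol. The rule's answer for this step is 24.1 kcal/mol, the calculated barrier 22.1 kcal/mol; they part by 2.0 kcal/mol: inside the margin.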